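Problem. Take the step `[O-]C=[C:1]1C[NH+:3]1[CH3:8]>>O=C[C@:1]1([CH3:8])C[NH:3]1`, in which a methyl group changes its place on a three-membered ring. How high is the barrier, and how long are the breaking bond C8-N3 and the forming bond C8-C1 at the transition state? For the convention of the answer, the level is ωB97X-D3/def2-TZVP in the gas phase and the energies are given in electronic energy, unless something else is named; a barrier is counted from the reactant as the data set optimised it. The data set of Grambow, Pattanaik and Green reports no path followed down from this saddle point; it checked that the motion of the imaginary mode fits the bonds that change; the energies at ωB97X-D3/def2-TZVP are the set's, and the bond orders, the charges and any energy named at B3LYP-D3(BJ)/def2-SVP are ours, on the set's geometries. The data set lists this step in the opposite direction: the side told here as the reactant is the one that it lists as the product, and the barrier told here is counted from the data set's own energies of the saddle point and of that side.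

Solution. Read the structures before anything else. The reactant `[CH3:8][NH+:3]1C[C:1]1=C[O-]` is a ring of three atoms: the nitrogen N3, a methylene carbon and C1. N3 carries the methyl carbon C8 and one hydrogen, and it is drawn with a positive formal charge. C1 has an exocyclic double bond to a carbon that bears the oxygen drawn with the negative formal charge. In the product `[CH3:8][C@@:1]1(C=O)C[NH:3]1` the ring of three atoms is kept, N3 is a neutral ring nitrogen with its hydrogen, and C1 now holds the methyl group and an aldehyde group. Both formal charges are gone from the drawing.

Which bonds change? Comparing the two drawings gives two of them: C8-N3 breaks and C8-C1 forms. N3 and C1 are bonded neighbours in the ring, so the methyl carbon goes from one atom to the adjacent one.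

What kind of transition state is this? C8, N3 and C1 are the reacting atoms, and they make a ring of three atoms at the saddle point, with C8 held between its old and its new partner. The calculation finds a single imaginary frequency of 875i cm-1 for this structure.

How long are the two bonds there? As reference, the calculation gives C8-N3 at 1.46 Å in the reactant as the data set optimised it and C8-C1 at 1.50 Å in the product as the data set optimised it. At the saddle point it gives lengths of 1.78 Å for C8-N3 and 1.94 Å for C8-C1 at the transition state.

How far has each bond changed? A note to myself on the terms: by bond order is meant the Wiberg bond order in the IAO basis, by charge the IAO charge, at B3LYP-D3(BJ)/def2-SVP on the data set's geometries. The calculation gives C8-N3 with a bond order of 0.53 at the transition state and C8-C1 with a bond order of 0.44. In shares of the change, C8-N3 stands at 47% of its change in bond order, and C8-C1 stands at 42% of its change in bond order. On the comparison of the two: C8-N3 and C8-C1 are about equally far along at the transition state. On the position of the saddle point: this is a central transition state.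

What happens to the charge on the nitrogen that gives up the methyl group? The calculation gives a charge of -0.09 e on N3 in the reactant as the data set optimised it, against a charge of -0.30 e on N3 at the transition state.

How high is the barrier? The calculation gives a 59.4 kcal/mol barrier in electronic energy at ωB97X-D3/def2-TZVP in the gas phase (above the reactant as the data set optimised it). And where does the product stand in energy? The calculation gives a reaction energy in electronic energy at ωB97X-D3/def2-TZVP in the gas phase (between the two sides as the data set optimised them) that comes to -48.7 kcal/mol. For the way back it gives a 108.1 kcal/mol reverse barrier in electronic energy at ωB97X-D3/def2-TZVP in the gas phase (above the product as the data set optimised it).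

Answer: a barrier of 59.4 kcal/mol in electronic energy at ωB97X-D3/def2-TZVP in the gas phase (above the reactant as the data set optimised it); C8-N3 at 1.78 Å and C8-C1 at 1.94 Å at the transition state.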